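A: The forecaster had the two drawn structures, the list of bonds that change, the level and the medium. No number of the calculation was in view. The reactant is `[H]/N=[C:2]([C:4](C)=O)/[C:3](C)=[CH:9]\N` and the product is `C[C:4](=O)[CH:9](N)[C:3](C)=[C:2]=N`.

B: What can anyone read off those drawings?

A: The acetyl carbon C4 is bonded to C2 in the reactant and to C9 in the product. C2-C4 breaks and C4-C9 forms. C3-C9 drops to a single bond, and C2-C3 rises to a double bond. The reacting atoms C2, C3, C9 and C4 make a ring of four atoms at the saddle point.

B: How did the forecaster reason toward a barrier?

A: The forecaster pictured an acyl group shifting from one terminus of a three-carbon unit to the other. It reasoned, mistakenly, that the amino group would make C9 nucleophilic toward an electrophilic C4; an enamine is nucleophilic at the far carbon of its double bond, here C3. The forecaster thought the imine nitrogen could take up electron density from the breaking bond. It also expected the compact geometry to be costly. The forecaster judged the product to be poorer in conjugation, and it expected the cumulated unit to be high in energy. From that mix of help and cost it guessed its barrier.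

B: And the look of the transition state?

A: The forecaster argued that a product higher in energy should pull the transition state toward the product side. It held that the migrating carbon would nonetheless sit roughly equally between C2 and C9. The guess was a central transition state, and the forming bond was expected to be slightly longer than the breaking one.

B: Then the geometry that the calculation gives.

A: The saddle point of the calculation shows C4-C9 at 2.15 Å and C2-C4 at 2.11 Å at the transition state. For what comes next, charges are IAO charges and bond orders are Wiberg bond orders in the IAO basis, at B3LYP-D3(BJ)/def2-SVP on the data set's geometries. The calculation gives C4-C9 with a bond order of 0.33 at the transition state and C2-C4 with a bond order of 0.32.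

B: How far has each bond come?

A: On each bond's share: C4-C9 has made 34% of its change in bond order, and C2-C4 has made 67% of its change in bond order. By the calculation, on average the two forming and breaking bonds stand at 50% of their change in bond order.

B: What of the two bonds in the carbon frame?

A: The calculation gives C2-C3 with a bond order of 1.20 and C3-C9 with a bond order of 1.21.

B: Now the energies. Under which convention?

A: Here energies are given in electronic energy at B3LYP-D3/TZVP in the gas phase, unless something else is named, and a barrier is counted from the reactant as the data set optimised it on its own. The energies are the RGD1 data set's own, at B3LYP-D3/TZVP; the set assigned the saddle point to this reaction with a trained classifier and reports no path followed from it at a DFT level; bond orders and charges are ours, at B3LYP-D3(BJ)/def2-SVP on the data set's geometries. The calculation gives a barrier of 76.3 kcal/mol in electronic energy at B3LYP-D3/TZVP in the gas phase (above the reactant as the data set optimised it on its own).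

B: And the two sides against each other?

A: The calculation gives a reaction energy of 16.3 kcal/mol in electronic energy at B3LYP-D3/TZVP in the gas phase (between the molecules of the two sides, each as the data set optimised it on its own). For the back reaction it gives a reverse barrier of 60.0 kcal/mol in electronic energy at B3LYP-D3/TZVP in the gas phase (above the product as the data set optimised it on its own).

B: Guess by guess, then. The forming bond?

A: For that bond, the blind forecast of 2.15 Å for C4-C9 at the transition state came out exactly right, which counts as a hit.

B: The breaking bond?

A: There the forecast of 2.05 Å for C2-C4 came out 0.06 Å too short, which counts as a hit.

B: The character of the saddle point?

A: On that item, the blind forecast that the transition state would be central holds: the saddle point is central.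

B: And the height?

A: On the height, the blind forecast of 40.0 kcal/mol for the barrier in electronic energy at B3LYP-D3/TZVP in the gas phase (above the reactant as the data set optimised it on its own) came out 36.3 kcal/mol too low.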